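The drawing `CC1(C)[CH:5]=[CH:2][CH:1]=[CH:3]1.O=[N+]([O-])[C:4]#[C:8]C(F)(F)F>>CC1(C)[C@@H:5]2[CH:2]=[CH:1][C@H:3]1[C:8](C(F)(F)F)=[C:4]2[N+](=O)[O-]` puts a nitro group on C4 and a trifluoromethyl group on C8, the two carbons of the triple bond. Partner A is `CC1(C)[CH:5]=[CH:2][CH:1]=[CH:3]1`, which bears C1, C2, C3 and C5, and partner B is `O=[N+]([O-])[C:4]#[C:8]C(F)(F)F`, which bears C4 and C8. On partner A, C3 and C5 each carry one hydrogen, and both are joined to the ring carbon that holds the two methyl groups. C2 and C1 link them on the other side of the five-membered ring, each with one hydrogen. The step drawn here, read from left to right, is a Diels-Alder reaction with an alkyne as the dienophile.

Set the two sides against each other and two new bonds form, C5-C4 and C3-C8. C4-C8 goes from a triple to a double bond. In the ring, C5-C2 and C1-C3 each drop to a single bond, and C2-C1 rises to a double bond. The ring carbon with the two methyl groups ends up as the one-atom bridge of a bicyclic product.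

From these structures the forecaster reasoned that the nitro and trifluoromethyl groups would leave the alkyne very short of electrons. It expected partner A to act as the donor. The forecaster judged that this polarity would give a low barrier for an alkyne. The forecaster argued that the nitro group would best carry negative charge on its own carbon, C4. It reasoned that partner A should then start bonding at C8. The forecaster expected C3-C8 to be clearly the shorter bond at the transition state, with C5-C4 lagging. It expected C3-C8 to be further along in bond order as well.

Now to the transition state and the two carbon-carbon contacts that have to close. The optimised structure has 2.53 Å for C5-C4 and 2.22 Å for C3-C8 at the transition state. The forecast of 2.48 Å for C5-C4 turned out 0.05 Å too short, which counts as a hit. The forecast of 2.14 Å for C3-C8 turned out 0.08 Å too short, which counts as a hit. In the product the same bonds stand at C5-C4 at 1.52 Å at the product end of the path and C3-C8 at 1.54 Å.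

A second ruler helps here. Bond orders are Wiberg bond orders in the IAO basis and charges are IAO charges, at B3LYP-D3(BJ)/def2-SVP. On that ruler, C5-C4 has covered 16% of the way to its product bond order at the transition state, and C3-C8 has covered 29% of the way to its product bond order. The blind forecast that C3-C8 would be further along than C5-C4 at the transition state has the numbers leaning in its favour: they put C3-C8 ahead, though not by enough on every measure for a firm call. Among the bonds already present, the triple bond of partner B shows a C4-C8 bond order of 2.39 at the transition state, and the ring of partner A shows a C2-C1 bond order of 1.30. Where does this point lie between the two ends? On average the two forming bonds stand at 23% of their change in bond order. This is an early transition state. Along the path the bonds change in one stage.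

Next, the energies. Unless something else is named, an energy here is an electronic energy with zero-point energy at ωB97M-V/def2-TZVP on geometries from B3LYP-D3(BJ)/def2-SVP in the gas phase and a barrier is counted from the separated molecules. What does it cost to bend each molecule into its transition-state shape? The electronic distortion energy of partner A at B3LYP-D3(BJ)/def2-SVP in the gas phase, 11.5 kcal/mol, is larger than that of partner B, 9.9 kcal/mol. Against that bending stands an electronic interaction energy of -22.1 kcal/mol between the two distorted partners at the transition state at B3LYP-D3(BJ)/def2-SVP in the gas phase. How high is the climb, then? The calculation finds a 6.1 kcal/mol barrier at ωB97M-V/def2-TZVP//B3LYP-D3(BJ)/def2-SVP in the gas phase, in electronic energy with zero-point energy, above the separated molecules. The blind forecast of 11.5 kcal/mol for the barrier in electronic energy with zero-point energy above the separated molecules at ωB97M-V/def2-TZVP//B3LYP-D3(BJ)/def2-SVP in the gas phase turned out 5.4 kcal/mol too high. Where does the step end? Past the saddle point the path runs on to the bicyclic product, with a reaction energy of -55.9 kcal/mol at ωB97M-V/def2-TZVP//B3LYP-D3(BJ)/def2-SVP in the gas phase, in electronic energy with zero-point energy, between the separate, relaxed molecules of the two sides.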